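`C/[N:2]=[C:7](C)/[C:5](O)=[CH:8]\C`

C8-N2 is the one bond to be made in `C/[N:2]=[C:7](C)/[C:5](O)=[CH:8]\C>>C[N:2]1[C:7](C)=[C:5](O)[CH:8]1C`, and C5-C8, C5-C7 and C7-N2 are three bonds that change their order with their atoms still joined. Steps of two public data sets, computed anew, with the same pattern of forming, breaking and order-changing bonds between the same elements make up its class.

The reactant is a single open-chain molecule whose backbone runs N2, C7, C5, C8. Its two double bonds are C7-N2, an imine linkage, and C5-C8, an enol linkage. The single bond C5-C7 joins them, so the backbone is a conjugated azadiene. N2 bears a methyl group in addition to its double bond to C7. C7 bears a methyl group of its own and no hydrogen. C5 bears the hydroxyl group and no hydrogen. C8, at the other end of the backbone, bears one hydrogen and a methyl group. All these atoms are neutral as drawn, in the reactant and in the product alike. The two sides of the reaction are isomers: no atom or group leaves, no hydrogen changes its place, and no bond breaks outright.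

The step closes the backbone on itself, joining its nitrogen end to its carbon end. C8-N2 forms, C5-C8 drops to a single bond, C7-N2 drops to a single bond, and C5-C7 rises to a double bond. At the saddle point the reacting atoms form a ring of four atoms. The product holds a new four-membered ring with one double bond, C5-C7, which carries the hydroxyl group on C5 and the methyl group on C7. N2 is now an amine nitrogen with three single bonds, and C8 is a saturated ring carbon bearing its hydrogen and methyl group.

Both barriers are electronic energies in the gas phase, counted from the minimum at the reactant end of the path, on geometries from B3LYP-D3(BJ)/def2-SVP. 46.9 kcal/mol at B3LYP/def2-SVP, 46.4 kcal/mol at B3LYP-D3(BJ)/def2-SVP: this step's barrier moves by -0.5 kcal/mol between the two. That move has a median of -0.1 kcal/mol in its class (261 steps computed alike) and runs from -0.7 kcal/mol to +0.4 kcal/mol in eight of ten: this step lies inside that span. Between B3LYP/def2-SVP and B3LYP-D3(BJ)/def2-SVP the class's median move is small, -0.1 kcal/mol: on a next step of this class computed alike it is the allowance that counts: 0.6 kcal/mol around the barrier at B3LYP/def2-SVP with the median added, as in eight of ten or more of these steps. For this step too the sum came within the allowance: 46.8 kcal/mol, 0.4 kcal/mol from its barrier at B3LYP-D3(BJ)/def2-SVP; without the median added the miss is 0.5 kcal/mol; this step is one of the 261 steps counted.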